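Seeing `[NH2:4][NH:9][CH2:7][CH:8]=[O:6]` set against carbon monoxide, the imine `[CH2:7]=[NH:9]` and ammonia, the forecaster thought of a cyclic group transfer. As drawn, H8 leaves the formyl carbon C8 and is taken up by the terminal nitrogen N4. In the same step N9-N4 breaks and C7-C8 breaks. Five of the six named atoms form a ring at the transition state, and O6 lies outside it. The forecaster pictured the migrating hydrogen as travelling a bent path within that small ring. The forecaster judged the formyl bond to hydrogen to be strong. It reasoned that the bond between the two carbons had nothing to activate it, which is mistaken, as the carbonyl group and the lone pair on N9 both weaken that bond. In the forecaster's view the bond between the two nitrogens was weak but would have to go along with the others. The forecaster thought that the amino nitrogen would help as a taker of hydrogen, but it thought that this would not offset the cost. A high barrier was therefore expected. The forecaster argued that the bond breaking would have to be paid for ahead of any return from the new bonds, so a late transition state was expected. The bond from C8 to H8 should then be stretched, and the bond from N4 to H8 should be close to made.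

The geometry of the saddle point comes up as the opening question. For the bond that forms, the optimised structure has an N4-H8 distance of 1.32 Å at the transition state, against an N4-H8 distance of 1.02 Å at the product end of the path. On this distance, the blind forecast of 1.28 Å for N4-H8 at the transition state was 0.04 Å too short, which counts as a hit. The bond that gives up the hydrogen starts from a C8-H8 distance of 1.13 Å at the reactant end of the path and stands at a C8-H8 distance of 1.33 Å at the transition state. The forecast of 1.42 Å for C8-H8 was 0.09 Å too long, which counts as a hit. The two breaking heavy-atom bonds of the ring were given no length by the forecaster. In the calculation they show an N9-N4 distance of 2.13 Å and a C7-C8 distance of 1.70 Å.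

How high does this structure lie? As a convention for the energies, barriers are counted from the minimum at the reactant end of the path; unless something else is named they are given in electronic energy, in the gas phase, at M06-2X/def2-TZVP//B3LYP-D3(BJ)/def2-SVP. On the geometry-optimisation functional itself the calculation finds a 62.8 kcal/mol barrier in electronic energy above the minimum at the reactant end of the path at B3LYP-D3(BJ)/def2-SVP in the gas phase. A second single-point functional yields a 72.2 kcal/mol barrier in electronic energy above the minimum at the reactant end of the path at ωB97M-V/def2-TZVP//B3LYP-D3(BJ)/def2-SVP in the gas phase. The reference value is a 73.2 kcal/mol barrier in electronic energy above the minimum at the reactant end of the path at M06-2X/def2-TZVP//B3LYP-D3(BJ)/def2-SVP in the gas phase. Regarding the height, the blind forecast of 60.0 kcal/mol for the barrier in electronic energy above the minimum at the reactant end of the path at M06-2X/def2-TZVP//B3LYP-D3(BJ)/def2-SVP in the gas phase was 13.2 kcal/mol too low.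

There remains the place of the saddle point along the path, which is read from bond orders. Here the charges are IAO charges and the bond orders are of Wiberg's kind, in the IAO basis, at B3LYP-D3(BJ)/def2-SVP. For the hydrogen transfer, N4-H8 has covered 45% of the way to its product bond order at the transition state, and C8-H8 has covered 45% of the way to its product bond order. For the heavy atoms, N9-N4 has covered 49% of the way to its product bond order, and C7-C8 has covered 27% of the way to its product bond order. Over the whole set, the four forming and breaking bonds have made 42% of their change in bond order on average. As to the character of the saddle point, the blind forecast that the transition state would be late does not hold: the transition state is central.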